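`C[C:6]#[N+:5][C-:10](c1cccc(F)c1)[CH:7]=[C:8](C)[CH3:3]`

H3-C6 has to form and H3-C3 has to break in `C[C:6]#[N+:5][C-:10](c1cccc(F)c1)[CH:7]=[C:8](C)[CH3:3]>>C/[CH:6]=[N:5]/[C:10](c1cccc(F)c1)=[CH:7]\[C:8](C)=[CH2:3]`. The step drawn here, read from left to right, is a [1,6] shift of hydrogen from a methyl group, cis to the dipole on the far carbon of the vinyl group, to the nitrile carbon of a C-vinyl nitrile ylide, giving a 2-azatriene.

I start with the atoms. C3 is a methyl carbon on C8. C8 carries a second methyl group and is double-bonded to C7. C7 carries one hydrogen and joins C10. C10 bears the fluorophenyl ring and the formal minus charge. N5 stands next to C10 and bears the formal plus charge. C6 stands on the other side of N5 and carries the third methyl group. Counted from C3, the chain runs C3, C8, C7, C10, N5, C6, and I make that six atoms.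

H3 starts on C3 and ends on C6. C6 has no hydrogen of its own on the left side. C3 keeps its other two hydrogens and becomes a methylene end. C3-C8 rises to a double bond. C7-C10 rises to a double bond. C8-C7 drops to a single bond. N5-C6 drops from a triple to a double bond. The right side shows no formal charge on any atom. The fluorophenyl ring stays as drawn on both sides. I commit to that reading and move on to the path.

I fix my terms. Unless something else is named, an energy here is an electronic energy at B3LYP-D3(BJ)/def2-SVP in the gas phase and a barrier is counted from the minimum at the reactant end of the path. Bond orders are Wiberg bond orders in the IAO basis and charges are IAO charges.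

I follow the path from the reactant end. What do H3-C6 and H3-C3 measure at the start of the stretch? Once 1% of the stretch of the path in which the bonds change lies behind, the electronic energy at B3LYP-D3(BJ)/def2-SVP in the gas phase has come to 4.4 kcal/mol above the minimum at the reactant end of the path; H3-C6 measures 2.08 Å (bond order 0.05), H3-C3 measures 1.12 Å (0.89).

Where does the transition state lie? The transition state lies at 55% of the stretch of the path in which the bonds change. How high does it stand? The calculation gives a 10.9 kcal/mol barrier in electronic energy above the minimum at the reactant end of the path at B3LYP-D3(BJ)/def2-SVP in the gas phase. Beside it stands a 14.4 kcal/mol barrier in electronic energy above the minimum at the reactant end of the path at ωB97M-V/def2-TZVP//B3LYP-D3(BJ)/def2-SVP in the gas phase. How far have the bond changes come there? Judged by how far the bond changes have come at the transition state, 43% on average (under 40% early, over 60% late), the transition state is central; the per cent of the stretch says where it lies on the way, which is another measure. Along the path the bonds change in one stage.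

I turn back to H3-C6 and H3-C3 at that same place: once 55% of the stretch of the path in which the bonds change lies behind, the electronic energy at B3LYP-D3(BJ)/def2-SVP in the gas phase has come to 10.9 kcal/mol above the minimum at the reactant end of the path; H3-C6 measures 1.43 Å (bond order 0.40), H3-C3 measures 1.31 Å (0.53). The point at 55% of that stretch is not the path's end: its energy stands 26.7 kcal/mol above the minimum at the product end of the path. The whole step carries a reaction energy that comes to -15.8 kcal/mol in electronic energy between the minima at the two ends of the path at B3LYP-D3(BJ)/def2-SVP in the gas phase.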